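The forecaster could see the structures, the bonds that change and the question asked. It could see no number from the calculation. I start from the same place, with the reaction as drawn: `C/[CH:7]=[CH:3]\[CH2:9][O:5]/[CH:6]=[CH:1]/Oc1ccccc1>>C[C@@H:7]([CH:3]=[CH2:9])[C@@H:1](Oc1ccccc1)[CH:6]=[O:5]`.

I read the left side. C7 is double-bonded to C3 and carries a methyl group. C3 is joined to C9, and C9 is joined to O5. O5 is joined to C6, and C6 is double-bonded to C1. C1 carries the phenoxy group.

Now the right side. C1-C7 forms. O5-C9 breaks. C6-O5 rises to a double bond, and that makes C6 an aldehyde carbon. C9-C3 rises to a double bond, and C3-C7 drops to a single bond. C1-C6 drops to a single bond as well. The six atoms C1, C6, O5, C9, C3 and C7 make a chain, and C1-C7 closes it into a ring. I commit to that reading.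

The step drawn here, read from left to right, is a Claisen-type [3,3]-sigmatropic rearrangement of an allyl vinyl or allyl aryl ether, sulfide or amine.

Now the forecaster's reasoning. The forecaster pictured one concerted passage through a ring of six reacting atoms in a boat. It reasoned that a boat would cost more than a chair for an open-chain substrate. The forecaster argued that the phenoxy group on C1 should help as the oxygen-carbon bond loosened. It reasoned that this help would bring the barrier somewhat under that of the parent ether. The forecaster thought the same group would also make the geometry looser, with the breaking bond comparatively advanced. The cis methyl on C7 was thought to relieve part of the boat penalty. The forecaster judged that this methyl would still add a small cost at the forming bond. It reasoned that the new aldehyde would make the step run strongly downhill, and that the transition state should sit midway. The forecaster pictured the forming bond still open and the breaking bond stretched but not gone. From all this it guessed one barrier, one length for each of the two bonds, and a central transition state.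

Now I turn to the calculation. The energies need a convention. Unless something else is named, barriers are counted from the reactant at its lowest located minimum and given in electronic energy, in the gas phase, at ωB97X-D/def2-TZVP//B3LYP-D3(BJ)/def2-SVP. This step's numbers are for its boat transition state, which lies above the chair.

The height of the pass is my next question. The calculation gives a barrier that comes to 35.7 kcal/mol above the reactant at its lowest located minimum, in electronic energy at ωB97X-D/def2-TZVP//B3LYP-D3(BJ)/def2-SVP in the gas phase. The blind forecast of 31.0 kcal/mol for the barrier in electronic energy above the reactant at its lowest located minimum at ωB97X-D/def2-TZVP//B3LYP-D3(BJ)/def2-SVP in the gas phase was 4.7 kcal/mol too low.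

What lies beyond the pass? Next comes a reaction energy of -18.5 kcal/mol between the reactant and the product, each at its lowest located minimum, in electronic energy at ωB97X-D/def2-TZVP//B3LYP-D3(BJ)/def2-SVP in the gas phase. And how many stages are there? The path has a single stage.

I go to the geometry, taking the bond that forms. Its end point is C1-C7 at 1.55 Å at the product end of the path. Against that stands C1-C7 at 2.63 Å at the transition state. The forecast of 2.25 Å for C1-C7 was 0.38 Å too short.

I move to the bond that breaks. Its starting value is O5-C9 at 1.42 Å at the reactant end of the path. Set beside it stands O5-C9 at 2.10 Å at the transition state. The forecast of 1.98 Å for O5-C9 was 0.12 Å too short, which counts as a hit.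

Distances are one gauge, and I want a second one. The charges are IAO charges and the bond orders are of Wiberg's kind, in the IAO basis, at B3LYP-D3(BJ)/def2-SVP.

I read the two main bonds. The optimised structure has C1-C7 with a bond order of 0.21 at the transition state and O5-C9 with a bond order of 0.32. In the vinyl part I find C6-O5 with a bond order of 1.47 and C1-C6 with a bond order of 1.43. In the allyl part I find C9-C3 with a bond order of 1.43 and C3-C7 with a bond order of 1.53.

The atoms of the breaking bond come next. O5 starts with a charge of -0.33 e on O5 at the reactant end of the path and reaches a charge of -0.43 e on O5 at the transition state. C9 starts with a charge of -0.04 e on C9 at the reactant end of the path and reaches a charge of -0.17 e on C9 at the transition state.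

How far has each bond come? C1-C7 stands at 22% of its change in bond order. O5-C9 stands at 66% of its change in bond order. At the transition state, O5-C9 is further along than C1-C7. The pair comes out at a synchronicity of 0.50 at the transition state. On average the two forming and breaking bonds stand at 44% of their change in bond order at the transition state.

The blind forecast that the transition state would be central holds: the transition state is central.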